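At what point of its path does the saddle point of `N#Cc1ccc([C@H:9]([CH3:6])[O:8][CH:5]=[O:1])cc1>>N#Cc1ccc([CH:9]=[CH2:6])cc1.[O:8]=[CH:5][OH:1]` stand, and where does that place it among the steps of its class?

The ring of reacting atoms at the saddle point holds six atoms, which run H6, O1, C5, O8, C9, C6 and back to H6. As drawn, from left to right, this step is an ester pyrolysis (syn elimination of an acid from a carboxylic or carbonic ester).

The reactant, `[CH3:6][C@H:9]([O:8][CH:5]=[O:1])c1ccc(C#N)cc1`, is a formate ester. O8 links the carbonyl carbon C5 to the benzylic carbon C9, and O1 is the carbonyl oxygen on C5. The products are `C=Cc1ccc(C#N)cc1`, a styrene with a cyano group on its benzene ring, and formic acid, `O=CO`. One molecule goes in and two come out.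

Now the groups at the reacting atoms. C9 carries four different groups: a hydrogen, the methyl carbon C6, O8 and the benzene ring, and the cyano group stands para to C9 on that ring. C9 is the one stereocentre of the reactant as drawn, and the alkene product has none. C6 is a methyl carbon with three hydrogens, H6 among them, and its only other neighbour is C9. C5 bears one hydrogen beside its two oxygens, and no carbon group.

Now the bonds. H6 passes from C6 to O1: H6-C6 breaks and H6-O1 forms. C9-O8 breaks, and this parts the acid from the benzylic carbon. C6-C9 rises to a double bond, which gives the vinyl group of the product. O8-C5 rises to a double bond, and C5-O1 drops to a single bond. The two oxygens of the ester thus trade roles: O8 ends as the carbonyl oxygen of formic acid, and O1 ends as its hydroxyl oxygen, bearing the former H6. The count for the step is one bond formed, two bonds broken and three bonds that change their order. The benzene ring, the cyano group and the hydrogens on C5 and C9 stand beside these changes and pass into the products as they are.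

How far a bond has come means the share that it has made of its change in Wiberg bond order between the path's two ends; energies are electronic, at B3LYP-D3(BJ)/def2-SVP, in the gas phase, counted from the minimum at the reactant end of the path. The step has a barrier of 42.0 kcal/mol and a reaction energy of +8.7 kcal/mol. The saddle point has H6-O1 at 1.39 Å (bond order 0.30), H6-C6 at 1.26 Å (bond order 0.53) and C9-O8 at 2.15 Å (bond order 0.27). The 68 steps of its class, computed alike, have a median of 53% for how far the three forming and breaking bonds have come at the saddle point, and eight of ten lie between 50% and 55%; here it is 51% on the mean: this step lies at the lower edge of that span, within a point of its end. Halved at the median of their reaction energies, +9.2 kcal/mol, these steps show a median of 52% at the saddle points of the less uphill half and of 54% in the other half: 2 points apart, the less uphill half the less far along, but step by step the tie is weak (a correlation of +0.36 between reaction energy and progress; under +0.50): in this class the two halves do not part clearly; this step is of the less uphill half. Its class beside two others computed alike, in the order of their median reaction energies; each gives that median and the median of how far the bonds have come at the saddle points: 205 steps of the kind a Curtius rearrangement: -47.6 kcal/mol, 34%; 183 steps of the kind a 1,3-dipolar cycloaddition of an azimine to an alkene: -29.1 kcal/mol, 39%; this step's own class, 68 steps: +9.2 kcal/mol, 53%. Within 3 points of the median of this step's class: there lie eight of ten or more of its steps, and so much a next step of the class has to allow for. At the more reliable ωB97M-V/def2-TZVP the median reaction energy for the Curtius rearrangement would be about -56 kcal/mol in place of -47.6 kcal/mol.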